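Bonds to make and break in `CC[n:4]1[n:9][c:3](-c2ccco2)[o:5][c:6]1=O>>CC[N-:4][N+:9]#[C:3]c1ccco1.O=[C:6]=[O:5]`: none to make between atoms that start apart, and two to break, C3-O5 and N4-C6. As drawn, from left to right, this step is a loss of carbon dioxide from a 1,3,4-oxadiazol-2(3H)-one to a nitrile imine. The reactant `CC[n:4]1[n:9][c:3](-c2ccco2)[o:5][c:6]1=O` is a five-membered ring running N4, N9, C3, O5, C6 and back to N4. N4 carries the ethyl group and is bonded to N9, and N9 is drawn double to C3. C3 carries a furan ring, joined through the furan carbon next to the furan oxygen. O5 bridges C3 and C6, and C6 carries the exocyclic carbonyl oxygen. Cutting C3-O5 and N4-C6 opens the ring into two molecules. In the open chain `CC[N-:4][N+:9]#[C:3]c1ccco1`, C3-N9 is drawn as a triple bond, N9 bears the positive charge, and N4 bears the negative charge, with the ethyl group and N9 as its two neighbours. The other fragment, `O=[C:6]=[O:5]`, is carbon dioxide: C6-O5 rises to a double bond, beside the carbonyl bond that C6 already had. Counted from the reactant at its lowest located minimum: electronic energies, gas phase, geometries from B3LYP-D3(BJ)/def2-SVP throughout. The barrier of this step: 51.5 kcal/mol at B3LYP-D3(BJ)/def2-SVP; 58.2 kcal/mol at ωB97M-V/def2-TZVP; the move, +6.7 kcal/mol. Of its class 92 steps are computed alike: for them that move has a median of +5.7 kcal/mol, and eight of ten lie between +5.0 kcal/mol and +6.7 kcal/mol: this step lies at the upper edge of that span. The barrier at ωB97M-V/def2-TZVP of a next step computed alike is estimated by its barrier at B3LYP-D3(BJ)/def2-SVP with the class's median added, give or take 1.0 kcal/mol: in the class itself that held for eight of ten or more of the steps. Left as it stands, this step's 51.5 kcal/mol at B3LYP-D3(BJ)/def2-SVP lies 6.7 kcal/mol from its barrier at ωB97M-V/def2-TZVP; adding the median gives 57.2 kcal/mol and leaves 1.0 kcal/mol: within the allowance. The 92 steps counted do not include this step.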